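`Br[C:7]#[CH:2].Br[B:5](Br)[Br:4]>>Br/[C:7](=[CH:2]/[Br:4])[B:5](Br)Br`

`CC(C)(C)[C:7]#[CH:2].Br[B:5](Br)[Br:4]>>CC(C)(C)/[C:7](=[CH:2]/[Br:4])[B:5](Br)Br`

The two reactions drawn here belong to one class: read from left to right, each is a haloboration of an alkyne, boron and the halogen adding to one side over four centres.

Same in both: the boron partner is boron tribromide, B5 with three bromines on it, one of them labelled Br4, and the alkyne is terminal, with C2 as the carbon that carries the hydrogen and C7 as the inner carbon of the triple bond. Same bond changes too: C7-B5 forms, C2-Br4 forms, B5-Br4 breaks. The C7-C2 bond is drawn triple on the left and double on the right. Note for later: C7, C2, B5 and Br4 are the four centres. The one thing that differs is the group on C7. In the bromo member it is a bromine atom, in the tert-butyl member a tert-butyl group, a quaternary carbon with three methyls. Either way the group sits directly on a reacting atom, C7, the carbon that takes the new bond to boron, and it stays there. Products: in each, an alkene with C7 carrying the varied group and B5, now a dibromoboryl group, and C2 carrying the hydrogen and Br4. B5 and Br4 are drawn cis across C7-C2; the varied group and Br4 stand trans.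

The geometries come from B3LYP-D3(BJ)/def2-SVP for both levels; the zero of both barriers is the separated molecules; which barrier is the lower is said only for gaps over 1.0 kcal/mol; all barriers here are electronic energies in the gas phase.

The bromo member's barrier stands at 14.0 kcal/mol and the tert-butyl member's at 10.2 kcal/mol at B3LYP-D3(BJ)/def2-SVP: the two lie 3.8 kcal/mol apart, and the tert-butyl member has the lower barrier.

The barriers at B3LYP-D3(BJ)/def2-TZVP are 15.8 kcal/mol for the bromo member and 13.4 kcal/mol for the tert-butyl member, a gap of 2.4 kcal/mol with the tert-butyl member as the lower.

The barriers move by +1.8 kcal/mol for the bromo member and by +3.2 kcal/mol for the tert-butyl member between B3LYP-D3(BJ)/def2-SVP and B3LYP-D3(BJ)/def2-TZVP; the gap between the two, counted as the tert-butyl member's barrier less the bromo member's, changes from -3.8 kcal/mol to -2.4 kcal/mol, by 1.4 kcal/mol.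

Among 35 counted pairs that 39 reactions of the class form, the sizes of the moves have these medians: 4.2 kcal/mol for a barrier, 0.6 kcal/mol for a gap; for eight of ten gaps the move is 1.2 kcal/mol or less; of the 30 pairs whose gap is called at B3LYP-D3(BJ)/def2-SVP, the order at B3LYP-D3(BJ)/def2-TZVP is the same in 26, the reverse in none and too close to call in 4; this pair is one of those counted.

Turning to a further pair of the class, the gap at B3LYP-D3(BJ)/def2-TZVP is estimated as the gap at B3LYP-D3(BJ)/def2-SVP, plus or minus 1.2 kcal/mol in eight cases of ten; a single barrier is another matter: its median move, 4.2 kcal/mol, is at least twice the gap's, 0.6 kcal/mol; what is counted is what the change of level does to a pair's gap, not the error of either level.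

This pair's gap moves by 1.4 kcal/mol, beyond the allowance of 1.2 kcal/mol; the order of the two holds, with the tert-butyl member the lower at B3LYP-D3(BJ)/def2-SVP as at B3LYP-D3(BJ)/def2-TZVP.

How often such an estimate holds was counted on some computed cases of the class; for further cases it may hold less often.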